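I start with the structure, `C[Si](C)(C)[C:3]1=[CH:8][C@@:11]2(F)[C:9](=O)[O:4][C@@H:2]1[CH:5]=[CH:1]2`. What sits on the reacting atoms? C11 is a bridgehead. It carries the fluorine and is bonded to the carbonyl carbon C9. C2 is the other bridgehead. It carries a hydrogen and is bonded to the ring oxygen O4. C9 and O4 are joined to each other, so the lactone bridge spans C11 and C2. The trimethylsilyl group sits on C3, next to C2. C8 lies between C3 and C11. On the other side run C5 and C1.

Now the products, `O=[C:9]=[O:4]` and `C[Si](C)(C)[c:3]1[cH:2][cH:5][cH:1][c:11](F)[cH:8]1`. The bridge has to leave. C11-C9 breaks. C2-O4 breaks. O4-C9 rises to a double bond, and that is carbon dioxide. The six carbons that remain are drawn as a benzene ring, with fluorine still on C11 and silicon still on C3. I commit to that: two bonds break, no bond forms, one molecule gives two.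

I want energies next, and I fix the convention: unless something else is named, an energy here is an electronic energy at B3LYP-D3(BJ)/def2-SVP in the gas phase, and a barrier is counted from the reactant at its lowest located minimum. The saddle point and the minima on both sides were optimised at B3LYP-D3(BJ)/def2-SVP. Every other level is a single point on those geometries.

How high is the climb at the geometry's own level? The calculation finds a 13.7 kcal/mol barrier in electronic energy above the reactant at its lowest located minimum at B3LYP-D3(BJ)/def2-SVP in the gas phase. And the energy of the whole step? The same level has a reaction energy in electronic energy between the separate, relaxed molecules of the two sides at B3LYP-D3(BJ)/def2-SVP in the gas phase that comes to -49.1 kcal/mol.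

What do the other levels make of this saddle point? I take them one name at a time. The single points yield a 19.0 kcal/mol barrier in electronic energy above the reactant at its lowest located minimum at M06-2X/def2-TZVP//B3LYP-D3(BJ)/def2-SVP in the gas phase. As for the shift, in electronic energy in the gas phase, the change from B3LYP-D3(BJ)/def2-SVP to M06-2X/def2-TZVP//B3LYP-D3(BJ)/def2-SVP raises the barrier, counted from the reactant at its lowest located minimum, by 5.2 kcal/mol. Its products lie at a reaction energy in electronic energy between the separate, relaxed molecules of the two sides at M06-2X/def2-TZVP//B3LYP-D3(BJ)/def2-SVP in the gas phase that comes to -47.3 kcal/mol.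

Then the next name. Here I get an 18.9 kcal/mol barrier in electronic energy above the reactant at its lowest located minimum at ωB97X-D/def2-SVP//B3LYP-D3(BJ)/def2-SVP in the gas phase. Against the geometry's own level, in electronic energy in the gas phase, the change from B3LYP-D3(BJ)/def2-SVP to ωB97X-D/def2-SVP//B3LYP-D3(BJ)/def2-SVP raises the barrier, counted from the reactant at its lowest located minimum, by 5.2 kcal/mol. For the step as a whole there is a reaction energy in electronic energy between the separate, relaxed molecules of the two sides at ωB97X-D/def2-SVP//B3LYP-D3(BJ)/def2-SVP in the gas phase that comes to -45.9 kcal/mol.

One name is left. What does it make of the climb? The single points return a 17.4 kcal/mol barrier in electronic energy above the reactant at its lowest located minimum at ωB97X-D/6-311+G(d,p)//B3LYP-D3(BJ)/def2-SVP in the gas phase. Between the two sides stands a reaction energy in electronic energy between the separate, relaxed molecules of the two sides at ωB97X-D/6-311+G(d,p)//B3LYP-D3(BJ)/def2-SVP in the gas phase that comes to -48.9 kcal/mol. For the shift, in electronic energy in the gas phase, the change from B3LYP-D3(BJ)/def2-SVP to ωB97X-D/6-311+G(d,p)//B3LYP-D3(BJ)/def2-SVP raises the barrier, counted from the reactant at its lowest located minimum, by 3.6 kcal/mol.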